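Exam question: which bonds change in the step `C=C[CH2:8][CH2:1][O:9][C:3](SC)=[S:7]>>C=C[CH:8]=[CH2:1].CS[C:3](=[O:9])[SH:7]`, and how high is its barrier?

H8-S7 has to form, and H8-C8 and C1-O9 have to break. That makes one bond formed and two bonds broken, and three further bonds change order: C8-C1, O9-C3 and C3-S7.

The answer starts from the reactant `C=C[CH2:8][CH2:1][O:9][C:3](=[S:7])SC`. C1 is a methylene carbon joined to O9. Its neighbour along the chain is C8, which carries H8 and the vinyl group. O9 links C1 to C3, and C3 carries a methylthio group and a double bond to S7. Reading from the hydrogen to the sulfur, the connected path runs H8, C8, C1, O9, C3, S7. Its two ends are the atoms joined by the new bond.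

At the transition state the reacting atoms form a ring of six atoms, and these are the six atoms of that path. Each of them has a bond that changes. H8 passes from C8 to S7. C8 gives up H8 and C1 gives up O9, so each of these two carbons has one valence free, and C8-C1 rises to a double bond. The vinyl group stays on C8, which gives the four-carbon diene `C=CC=C`, with two double bonds in a row.

On the other side, O9 has lost C1 and has one valence free, so O9-C3 rises to a double bond. C3 cannot keep two double bonds as well as the methylthio group, and C3-S7 drops to a single bond. S7 now bears the former H8. The result is `CS[C:3](=[O:9])[SH:7]`, in which the methylthio group has kept its place on C3. C1-O9 is the one bond that joins the carbon chain to the rest, so breaking it gives two separate molecules.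

No structure was relaxed in a solvent: each number there rests on single points at the gas-phase geometries and is set against the gas phase; energies are electronic, at B3LYP-D3(BJ)/def2-SVP, the barrier counted from the minimum at the reactant end of the path; 0.5 kcal/mol or less counts as about the same. The calculation gives this step a barrier of 37.9 kcal/mol in the gas phase. For acetonitrile, the conductor-like model lowers the barrier by 1.5 kcal/mol; SMD lowers it by 1.4 kcal/mol. For toluene, the conductor-like model lowers the barrier by 0.8 kcal/mol; SMD lowers it by 0.4 kcal/mol: the second counts as about the same as in the gas phase. Acetonitrile leaves the barrier 0.7 kcal/mol below where toluene leaves it, both in the conductor-like model. By charge is meant the IAO charge. The named atoms are C1, C3, C8, H8, O9 and S7 as drawn in the reaction: H8-S7 forms, H8-C8 and C1-O9 break, C8-C1 and O9-C3 rise to double bonds, and C3-S7 drops to a single bond. Signs aside, the named atoms bear 0.23 e more charge at the transition state than at the reactant end of the path. In every 100 steps computed alike whose named atoms bear over 0.10 e more charge, signs aside, at the transition state, acetonitrile in the conductor-like model lowers the barrier in 64, raises it in 16 and leaves it about the same in 20: this step belongs to the 64 with the lower barrier; in SMD acetonitrile lowers this step's barrier.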